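Let us start with what stands on the board. The diene `[CH2:8]=[CH:2]/[CH:6]=[CH:9]/C1CC1` runs C8, C2, C6, C9; C8 is a bare methylene end, and C9 carries a cyclopropyl ring of three carbons. The partner `C[N:7]=[O:3]` has a nitrogen-oxygen double bond, N7 to O3, and only a methyl group on N7. In the product `C[N:7]1[CH2:8][CH:2]=[CH:6][C@@H:9](C2CC2)[O:3]1` two new bonds appear: C8-N7 forms and C9-O3 forms. C8-C2 drops to a single bond, C6-C9 drops to a single bond, C2-C6 rises to a double bond, and N7-O3 drops to a single bond. The reacting atoms form a ring of six at the transition state, and the shape is exo.

What would one say about the energies from the drawing alone? The forecaster reasoned that the nitrogen-oxygen double bond is weak and has low-lying empty orbitals, so the climb should be small. It thought that the cyclopropyl group would feed some electron density into the diene and speed things up somewhat. The forecaster judged that a methyl group on nitrogen would give no extra activation. For the reaction energy, the forecaster argued that two pi bonds would be traded for two sigma bonds, with the diene's conjugation given up, so the step should release a good deal of energy.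

Now we need a convention: unless something else is named, an energy here is an electronic energy at ωB97M-V/def2-TZVP on geometries from B3LYP-D3(BJ)/def2-SVP in the gas phase, and a barrier is counted from the separated molecules. With that fixed, we write up a barrier in electronic energy above the separated molecules at ωB97M-V/def2-TZVP//B3LYP-D3(BJ)/def2-SVP in the gas phase that comes to 19.9 kcal/mol. On the height of the saddle point, the blind forecast of 12.0 kcal/mol for the barrier in electronic energy above the separated molecules at ωB97M-V/def2-TZVP//B3LYP-D3(BJ)/def2-SVP in the gas phase came out 7.9 kcal/mol too low. Across the whole step the calculation gives a reaction energy in electronic energy between the separate, relaxed molecules of the two sides at ωB97M-V/def2-TZVP//B3LYP-D3(BJ)/def2-SVP in the gas phase that comes to -35.1 kcal/mol. The blind forecast of -32.0 kcal/mol for the reaction energy in electronic energy between the separate, relaxed molecules of the two sides at ωB97M-V/def2-TZVP//B3LYP-D3(BJ)/def2-SVP in the gas phase came out 3.1 kcal/mol too high.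

We walk through the kinds of energy next. Zero-point energy is the vibrational energy that a molecule keeps even in its lowest vibrational state. With it included we get a barrier in electronic energy with zero-point energy above the separated molecules at ωB97M-V/def2-TZVP//B3LYP-D3(BJ)/def2-SVP in the gas phase that comes to 22.2 kcal/mol. The enthalpy version is a barrier in enthalpy above the separated molecules at ωB97M-V/def2-TZVP//B3LYP-D3(BJ)/def2-SVP in the gas phase that comes to 21.0 kcal/mol. Then comes a barrier in free energy (harmonic, 1 atm) above the separated molecules at ωB97M-V/def2-TZVP//B3LYP-D3(BJ)/def2-SVP in the gas phase that comes to 35.1 kcal/mol. Treating the low modes differently, we find a barrier in free energy (low modes after Grimme, 1 atm) above the separated molecules at ωB97M-V/def2-TZVP//B3LYP-D3(BJ)/def2-SVP in the gas phase that comes to 35.4 kcal/mol. Changing the standard state leaves us with a barrier in free energy (low modes after Grimme, 1 M) above the separated molecules at ωB97M-V/def2-TZVP//B3LYP-D3(BJ)/def2-SVP in the gas phase that comes to 33.5 kcal/mol.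

Finally, the level of theory: on the geometries optimised at B3LYP-D3(BJ)/def2-SVP, the saddle point's and those of the minima on both sides, the barrier in electronic energy above the separated molecules in the gas phase comes to 9.5 kcal/mol at B3LYP-D3(BJ)/def2-SVP, 19.5 kcal/mol at M06-2X/def2-TZVP, 12.3 kcal/mol at PBE0-D3(BJ)/def2-TZVP and 19.9 kcal/mol at ωB97M-V/def2-TZVP. As shifts, set against B3LYP-D3(BJ)/def2-SVP, PBE0-D3(BJ)/def2-TZVP//B3LYP-D3(BJ)/def2-SVP raises the barrier, counted from the separated molecules, by 2.8 kcal/mol, both in electronic energy in the gas phase, and set against B3LYP-D3(BJ)/def2-SVP, M06-2X/def2-TZVP//B3LYP-D3(BJ)/def2-SVP raises the barrier, counted from the separated molecules, by 10.0 kcal/mol, both in electronic energy in the gas phase.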